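`CC(C)(C)[C@:2]1(F)[CH:9]=[CH:5][C:1]1=O`

How high are the barriers on the two paths by which a four-membered ring ketone carrying a fluorine and a tert-butyl group opens to a ketene, one giving the Z-alkene and one the E-alkene, and what sets their transition states apart?

Both paths begin from the same ring, drawn with opposite configuration at C2, and they differ in the arrangement of the alkene that they leave behind. The two drawings of the ring are mirror images, and either enantiomer can take either path. The Z-alkene path is drawn as `CC(C)(C)[C@:2]1(F)[CH:9]=[CH:5][C:1]1=O>>CC(C)(C)/[C:2](F)=[CH:9]/[CH:5]=[C:1]=O`, and the E-alkene path as `CC(C)(C)[C@@:2]1(F)[CH:9]=[CH:5][C:1]1=O>>CC(C)(C)/[C:2](F)=[CH:9]\[CH:5]=[C:1]=O`.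

Read the ring atom by atom. C1 carries the carbonyl oxygen. C2 holds no hydrogen: its four bonds go to C1, C9, the fluorine and the tert-butyl group. C9 and C5 are the two ring carbons joined by the double bond, each with one hydrogen. The ring runs C1, C2, C9, C5 and back to C1.

One bond breaks on each path, C1-C2, the single bond between the carbonyl carbon and the carbon bearing the fluorine. Throughout, by bond order is meant the Wiberg bond order in the IAO basis, by charge the IAO charge, at B3LYP-D3(BJ)/def2-SVP. As drawn, C1-C5 rises to a double bond, which completes the ketene, C9-C2 rises to a double bond, which is the new alkene, and C5-C9 drops to a single bond. In the product C2 has three neighbours, C9, the fluorine and the tert-butyl group, and C9 has C2, C5 and one hydrogen. The carbonyl oxygen stays on C1, which in the product is bonded to C5 and that oxygen alone.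

The bond changes are alike on the two paths, and the name of each path comes from the new double bond. In the Z-alkene the fluorine and C5 stand on one side of C9-C2; in the E-alkene the tert-butyl group and C5 do.

Four questions are open. How high is each barrier from the common zero? How do the two products stand against the ring? Where does each transition state lie between ring and ketene? And do the charges on the atoms of the breaking bond tell the paths apart?

Energies are given in electronic energy at ωB97M-V/def2-TZVP//B3LYP-D3(BJ)/def2-SVP in the gas phase and a barrier is counted from the reactant at its lowest located minimum, unless something else is named. Each path passes one transition state on the way from ring to ketene. Set side by side, from the E-alkene path to the Z-alkene path the barrier in electronic energy above the reactant at its lowest located minimum at ωB97M-V/def2-TZVP//B3LYP-D3(BJ)/def2-SVP in the gas phase goes up by 7.7 kcal/mol, from 30.2 kcal/mol to 37.9 kcal/mol. With those two barriers in place, the E-alkene path is favoured over the Z-alkene path, of the paths computed.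

Now the ends of the paths, where the two open chains differ at the alkene alone. The reaction energy in electronic energy between the reactant and the product, each at its lowest located minimum at ωB97M-V/def2-TZVP//B3LYP-D3(BJ)/def2-SVP in the gas phase on the Z-alkene path, -4.1 kcal/mol, is lower than that on the E-alkene path, 1.0 kcal/mol.

Next comes the position of each saddle point along its path. In the calculation, the Z-alkene transition state is central, and the E-alkene transition state is late.

The atoms of the breaking bond are the place to look for charge, C1 the carbonyl carbon and C2 the carbon with the fluorine. The two paths are about the same in the charge on C1 and the charge on C2, all at the transition state.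

One further comparison uses the energies of the level on which the geometries were optimised. There, the barrier in electronic energy above the reactant at its lowest located minimum at B3LYP-D3(BJ)/def2-SVP in the gas phase on the E-alkene path, 26.4 kcal/mol, is lower than that on the Z-alkene path, 34.3 kcal/mol.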